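Two reactions to keep apart, the cyclopropyl member and then the acetyl member: `C/[N+:3]([O-:8])=[CH:9]/C1CC1.C1[CH:5]=[CH:6]1>>C[N:3]1[O:8][C@@H:6]2C[C@@H:5]2[C@H:9]1C1CC1` and `CC(=O)/[CH:9]=[N+:3](/C)[O-:8].C1[CH:5]=[CH:6]1>>CC(=O)[C@H:9]1[N:3](C)[O:8][C@@H:6]2C[C@H:5]12`.

One class holds both reactions shown: taken from left to right as drawn, either one is a 1,3-dipolar cycloaddition of a nitrone to an alkene.

Same in both: the left-hand side holds the alkene, a three-membered ring with the double bond C5-C6, and a nitrone with a methyl group and O8 on N3 and the double bond C9-N3. N3 has a formal plus charge, O8 a formal minus charge. The right-hand side is one molecule in each case, with a new five-membered ring of N3, O8, C6, C5 and C9, fused to the three-membered ring through C5-C6. Two bonds form: C9-C5 and O8-C6. No bond between two atoms is gone outright: C9-N3 drops to a single bond, C5-C6 drops to a single bond, and both formal charges have disappeared. The changed group is the one on C9. The cyclopropyl member has a cyclopropyl group there, the acetyl member an acetyl group, bonded through its carbonyl carbon. On both sides this group is bonded directly to C9, an atom whose bonds change: C9 carries the double bond C9-N3 on the left-hand side and the new bond C9-C5 on the right-hand side.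

Lower means more negative or less positive, and a lower member is named only where the two differ by more than 1.0 kcal/mol; the four numbers rest on the structures optimised at B3LYP-D3(BJ)/def2-SVP; both reaction energies are defined alike: the difference between the separate, relaxed molecules of the two sides, with the left-hand side subtracted; neither the kind of energy nor the medium changes: each number is an electronic reaction energy in the gas phase.

For the reaction energy at B3LYP/def2-SVP the calculation returns -45.2 kcal/mol for the cyclopropyl member and -42.9 kcal/mol for the acetyl member: the cyclopropyl member is lower in reaction energy by 2.3 kcal/mol.

The cyclopropyl member has a reaction energy of -52.5 kcal/mol at B3LYP-D3(BJ)/def2-SVP, the acetyl member one of -49.4 kcal/mol; the two differ by 3.1 kcal/mol, with the cyclopropyl member the lower.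

The difference, the acetyl member's reaction energy less the cyclopropyl member's, is itself a reaction energy: that of a formal exchange, the acetyl member's reaction run forwards and the cyclopropyl member's run backwards.

The cyclopropyl member's reaction energy shifts by -7.3 kcal/mol between B3LYP/def2-SVP and B3LYP-D3(BJ)/def2-SVP; the acetyl member's shifts by -6.5 kcal/mol; with its sign, the difference is +2.3 kcal/mol before and +3.1 kcal/mol after the change, 0.8 kcal/mol apart.

From 654 reactions of this class 542 pairs were formed and counted: this change of level shifts a reaction energy by 7.2 kcal/mol and the difference within a pair by 0.6 kcal/mol, median sizes; in eight pairs out of ten the difference changes by at most 1.2 kcal/mol; a lower member can be named at B3LYP/def2-SVP in 382 pairs: at B3LYP-D3(BJ)/def2-SVP the same member is lower in 344, the other in 2, and the call is too close in 36; this pair was itself counted for the class.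

Given a further pair from this class, no correction is applied: the difference at B3LYP/def2-SVP is taken over at B3LYP-D3(BJ)/def2-SVP, and eight times out of ten that misses by 1.2 kcal/mol or less; the ranking is kept in 344 of 382 ranked pairs; single reaction energies are shifted at least twice as much, 7.2 kcal/mol against 0.6 kcal/mol in the median; agreement between the two settings is counted; the accuracy of either level is a separate matter.

For this pair the rule is off by 0.8 kcal/mol, a miss within the 1.2 kcal/mol that covers eight pairs in ten; and the cyclopropyl member keeps the lower reaction energy from B3LYP/def2-SVP to B3LYP-D3(BJ)/def2-SVP.

How often such an estimate holds was counted on some computed cases of the class; for further cases it may hold less often.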